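What bonds change in `N/[CH:8]=[C:9](\O)[C:6](=O)[CH2:3]O>>N[CH:8]1[C:6](=O)[C:9]1(O)[CH2:3]O`, and what does each reacting atom bear at the two ends of the step? The ring in which the bonds change is the ring of four reacting atoms at the saddle point: C3, C6, C8 and C9. Two carbon-carbon bonds form, a carbon-carbon bond breaks and a carbon-carbon double bond becomes a single bond: this pattern the step shares with the other members of its class, steps that start from one molecule, all from a public data set, all recomputed at one level. For the class it counts which bonds change and which of them share an atom, nothing else in the molecule; no member has more than 10 non-hydrogen atoms. The reactant is an open chain of four carbons, running C8, C9, C6, C3. C8 carries an amino group and one hydrogen and is joined to C9 by the double bond. C9 carries a hydroxyl group and is bonded to C6, the carbon of a ketone group. C6 is bonded to C3, a methylene carbon with a hydroxyl group of its own. C3-C6 breaks and C3-C9 forms, which attaches C3 to C9 in place of C6. C6-C8 forms as a new bond, and C9-C8 drops to a single bond. The product holds a new three-membered carbon ring of C6, C8 and C9. In that ring C6 is the ketone carbon, C8 bears the amino group and one hydrogen, and C9 bears its hydroxyl group and the hydroxymethyl arm built on C3. Both barriers count from the minimum at the reactant end of the path, at B3LYP-D3(BJ)/def2-SVP in the gas phase, with geometries and harmonic frequencies of that level; in this class one molecule passes through the saddle point. The energy that vibrations keep at absolute zero, the zero-point energy, differs between starting point and saddle point: that difference is added to the electronic barrier. The electronic barrier of this step, 98.1 kcal/mol, becomes 95.7 kcal/mol with zero-point energy: the correction amounts to -2.4 kcal/mol. Over 257 counted steps of the class: a median correction of -2.0 kcal/mol, -3.1 kcal/mol to -1.3 kcal/mol for four in five; this step's correction lies inside that range. With only the electronic barrier of a further step in hand: take off 2.0 kcal/mol, keep 1.1 kcal/mol as margin; at least four of five counted steps lay inside. Applied here the rule yields 96.1 kcal/mol, the calculation 95.7 kcal/mol; that leaves 0.4 kcal/mol, which is inside the margin.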